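The forecaster saw the structures, the bonds that change, the level, the medium and the question; it saw no number from the calculation. The reaction as drawn is `O=[C:9](O)[CH3:7].OO[CH:1]=[CH2:4]>>O=[C:9](O)[CH:1](OO)[CH2:4][CH3:7]`. Partner A is `[CH3:7][C:9](=O)O`, which bears C7 and C9, and partner B is `[CH2:4]=[CH:1]OO`, which bears C1 and C4. Reading the drawing: C7-C9 breaks, C7-C4 forms, C9-C1 forms, and C1-C4 drops to a single bond. C7 is the methyl carbon of partner A and C9 is its carboxyl carbon. C1 is the alkene carbon that bears the hydroperoxy group, and C4 is the terminal alkene carbon. No hydrogen moves between the partners. These four carbons are the reacting atoms, and at the transition state they form a ring of four atoms.

The forecaster reasoned that this would be an insertion of the alkene into a carbon-carbon sigma bond. The forecaster argued that a four-center exchange of this kind would have no low-energy orbital pathway. It thought the carboxyl group on C9 would help only slightly. The hydroperoxy group on C1 should do little for the charge separation that the methyl shift would demand. From these points the forecaster inferred a figure for the barrier above the complex of the two partners.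

The forecaster thought the methyl migration would be the awkward event, with long partial bonds through a three-center arrangement. C7-C4 should therefore stay stretched at the saddle point. It expected C9-C1 to be the shorter new bond, since the electrophilic carboxyl carbon would meet C1, which the forecaster mistook for the more nucleophilic end of the alkene; with a donor oxygen on C1, that end is really C4. The forecaster reasoned that a barrier of that height would require a transition state far along the coordinate. The forecaster concluded that C7-C9 would be essentially gone and that the transition state would be late.

Now the calculation, with the height to begin with. Barriers are counted from the complex of the two partners; unless something else is named they are given in electronic energy, in the gas phase, at ωB97M-V/def2-TZVP//B3LYP-D3(BJ)/def2-SVP. Splitting the climb into parts helps here. The 69.1 kcal/mol of electronic energy to distort partner A, the 16.6 kcal/mol of electronic energy to distort partner B and the electronic interaction energy of -0.9 kcal/mol between them add up to the barrier of 84.8 kcal/mol in electronic energy above the separated molecules at B3LYP-D3(BJ)/def2-SVP in the gas phase. The height to remember is a barrier in electronic energy above the complex of the two partners at ωB97M-V/def2-TZVP//B3LYP-D3(BJ)/def2-SVP in the gas phase that comes to 95.0 kcal/mol. The blind forecast of 70.0 kcal/mol for the barrier in electronic energy above the complex of the two partners at ωB97M-V/def2-TZVP//B3LYP-D3(BJ)/def2-SVP in the gas phase lies 25.0 kcal/mol under the calculated value. For the two ends of the path, my notes have a reaction energy in electronic energy between the minima at the two ends of the path at ωB97M-V/def2-TZVP//B3LYP-D3(BJ)/def2-SVP in the gas phase that comes to -16.5 kcal/mol.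

Next comes the saddle point itself, a structure with a single imaginary frequency of 1056i cm-1. For the bond that breaks, the calculation has C7-C9 at 1.50 Å at the reactant end of the path and C7-C9 at 1.81 Å at the transition state. Now the new bond on the methyl carbon, where the optimised structure has C7-C4 at 2.19 Å. The forecast of 2.25 Å for C7-C4 is 0.06 Å longer than the calculated value and counts as a hit. For reference, the path ends with C7-C4 at 1.53 Å at the product end of the path. The other new bond joins the carboxyl carbon to the alkene, and the saddle point has C9-C1 at 1.65 Å at the transition state. The forecast of 2.10 Å for C9-C1 is 0.45 Å longer than the calculated value. For reference again, the path ends with C9-C1 at 1.53 Å at the product end of the path.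

How far has each bond come at the saddle point? By bond order is meant the Wiberg bond order in the IAO basis, by charge the IAO charge, at B3LYP-D3(BJ)/def2-SVP. The bond orders there are a C7-C4 bond order of 0.27 at the transition state, a C9-C1 bond order of 0.69 and a C7-C9 bond order of 0.62. The old alkene bond stands at a C1-C4 bond order of 1.15. The terminal alkene carbon carries -0.38 e on C4 at the reactant end of the path and then -0.07 e on C4 at the transition state. Set against each bond's whole change, C7-C4 has made 27% of its change in bond order. For the bond to C1, C9-C1 has made 75% of its change in bond order. C7-C9 has made 38% of its change in bond order. That bond is less broken than the forecaster expected in guessing that it would be essentially gone. At the transition state, C7-C4 is less advanced than C9-C1. At the transition state, C9-C1 is further along than C7-C9. Of the stretching of the three forming and breaking bonds in the imaginary mode, C7-C9 makes up 57%. The three forming and breaking bonds have made 47% of their change in bond order on average at the transition state. On the look of the transition state: the blind forecast that the transition state would be late does not hold: the saddle point is central.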